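Start with what the forecaster could see, and what it could not. You give it the structures, the bonds that change, the level, the medium and the question. It sees no number of the calculation. Put yourself in that seat and look at the reaction as drawn: `c12C(=O)N(c3ccc(C)cc3)CCOc1ncnc2/[NH+:3]=[C:7](/C)c1ccc(cc1)F.c1[cH:4][c:6](C)[nH:8]c1.c1c(cccc1)OP([O-])(=O)Oc1ccccc1>>c1cc(ccc1N1C(c2c(ncnc2OCC1)[NH:3][C@:7](c1ccc(F)cc1)([C@@H:4]1[C:6](=[NH+:8]C=C1)C)C)=O)C.c1ccccc1OP(=O)([O-])Oc1ccccc1`

As drawn, the step is an addition of an indole or pyrrole to an iminium ion, with a phosphate beside both.

What can you read off the drawing? In the substrate, C7 carries a methyl group and the fluorophenyl ring, and a double bond joins it to N3, which bears the formal plus charge. In the pyrrole, C4 sits next to C6, and C6 carries the methyl group. The C7-C4 bond forms, C7-N3 falls to a single bond, and C6-N8 rises to a double bond. In the product the formal plus charge stands on N8. The diphenyl phosphate appears on both sides with its bonds unchanged.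

So how high should the barrier be? The forecaster reasoned that attack through C4 would cost the pyrrole ring its aromatic character. It expected the new quaternary centre at C7 to raise the barrier. It thought that attack beside the methyl-bearing carbon would cost energy as well. It reasoned that a tight ion pair in the reactant should add to the climb, because charge would have to shift from N3 toward the pyrrole ring. The forecaster argued that the pyrimidine on N3 would make the iminium strongly electrophilic, and that the phosphate would organise the two partners. From these opposing reasons the forecaster inferred a value for the barrier.

And the forming bond? It reasoned that the transition state should be somewhat late, and that the strongly electrophilic partner should keep C7-C4 fairly long. From that it inferred a value for the distance.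

Now you can turn to the calculation. The neural network potential OrbMol v2 produced coordinates and energies. For everything that comes next, gas-phase electronic energy is meant, counted from the path's first minimum, unless noted; at the reactant end the molecules form one complex.

How high is the climb? The calculation yields a 15.5 kcal/mol barrier. The blind forecast of 14.0 kcal/mol for the barrier turned out 1.5 kcal/mol too low. The barrier comes from a single initial conformer.

And the two sides of the step? Here you have a reaction energy of 5.9 kcal/mol from the first minimum to the last, with the products together as an ion pair.

Next, look at the bonds themselves. Bond orders are Wiberg values, taken from GFN2-xTB. Around C7 you see a bond order of 0.34 for C7-C4 at the transition state and a bond order of 1.31 for C7-N3. In the pyrrole ring you see a bond order of 1.27 for C4-C6 and a bond order of 1.39 for C6-N8.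

What about the distance? The optimised structure shows C7-C4 measuring 1.60 Å at the end of the path. Set beside that value stands C7-C4 at 2.16 Å in the transition state. The forecast of 2.10 Å for C7-C4 proved 0.06 Å too short. The potential imitates ωB97M-V in def2-TZVPD. A correction fitted to DFT on similar steps raised the energy of the saddle point by four tenths of a kcal/mol.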